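On the left of `C[S@@:6](=[O:5])[C@H:8]1CC[CH2:1]1>>C[S:6][OH:5].C1C[CH:1]=[CH:8]1`, C8 is a ring carbon that carries one hydrogen and the sulfur S6. S6 in turn carries a methyl group and the oxygen O5, so a sulfinyl group sits on C8. Next to C8 in the ring stands C1, a methylene carbon, and H1 is one of its two hydrogens. C1 carries nothing beyond these two hydrogens and its two ring bonds.

The step drawn here, read from left to right, is a sulfoxide syn elimination.

What is the reactant as a whole? The molecule `C[S@@](=O)C1CCC1` is a sulfoxide with a methyl group on one side of the sulfur and a carbon ring on the other. The carbon ring has four atoms, three of them methylene carbons. The sulfur is drawn as a stereocentre.

What stands on the right? Two molecules stand there. One, `CSO`, has a methyl group and a hydroxyl group on the sulfur. The other, `C1=CCC1`, has a carbon ring of four atoms with a double bond in it. Neither side is drawn with a formal charge.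

Which bonds change? H1-O5 forms. H1-C1 breaks, and C8-S6 breaks. C1-C8 rises to a double bond, and S6-O5 drops to a single bond. That makes two bonds that break, one that forms, and two that change their order, all in the same step.

Where does each atom end up? H1 passes from C1 to O5, so O5 is the hydroxyl oxygen on the right. S6 leaves the ring and takes its methyl group and O5 with it. C8 keeps its hydrogen, and C1 keeps its other hydrogen, so each double-bond carbon of the ring product carries one hydrogen.

How are the reacting atoms linked on the left? H1, C1, C8, S6 and O5 form one unbroken chain of five atoms, and the new bond H1-O5 joins the two ends of that chain. The methyl group on S6 and the two other ring methylene groups take part in none of the bonds that change.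

A bond's progress is the share made of its change in Wiberg bond order from end to end of the path; the energies, electronic, in the gas phase, at B3LYP-D3(BJ)/def2-SVP, count from the minimum at the reactant end of the path.

27.5 kcal/mol is the barrier, +9.9 kcal/mol the reaction energy.

The saddle point in numbers: H1-O5 1.25 Å (bond order 0.44), H1-C1 1.36 Å (bond order 0.44) and C8-S6 2.43 Å (bond order 0.38).

On the mean the three forming and breaking bonds have come 54% of their way at the saddle point; the 34 steps of its class computed alike show a median of 50%, eight of ten between 49% and 52%: this step lies over the upper end of that span.

Up to a reaction energy of +1.1 kcal/mol, their median, these steps make up the half with the lower reaction energies, with saddle points at a median of 50%; the other half at 51%: within a point of each other: in this class the two halves do not part; this step is of the half with the higher reaction energies.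

Its class beside two others computed alike, in the order of their median reaction energies; each gives that median and the median of how far the bonds have come at the saddle points: a reduction of a carbonyl group by a borane (hydride from boron to carbon), 133 steps: -41.1 kcal/mol, 31%; a 4 pi electrocyclic ring closure of a pentadienyl cation, 55 steps: -19.9 kcal/mol, 29%; this step's class, 34 steps: +1.1 kcal/mol, 50%.

In this step's class the bonds have come within 2 points of the class's median in eight of ten or more of the steps: so much to allow for on a next step of the class. A basis as small as def2-SVP describes oxidised sulfur poorly. On the same geometries the more reliable ωB97M-V/def2-TZVP gives this step a barrier of 39.8 kcal/mol. For steps of this kind ωB97M-V/def2-TZVP puts the reaction energy about 9 kcal/mol higher than B3LYP-D3(BJ)/def2-SVP does, which would make it about +19 kcal/mol for this step. At ωB97M-V/def2-TZVP the median reaction energy for this step's class would be about +10 kcal/mol in place of +1.1 kcal/mol.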